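`O=C1C=C(Br)C(=O)[CH:6]=[CH:9]1.FC(F)(F)[C:8](=[O:1])[O:5][OH:2]>>O=C1C=C(Br)C(=O)[C@@H:6]2[C@H:9]1[O:2]2.FC(F)(F)[C:8]([OH:1])=[O:5]`

`O=C1C=C(Br)C(=O)[CH:6]=[CH:9]1.C[C:8](=[O:1])[O:5][OH:2]>>O=C1C=C(Br)C(=O)[C@@H:6]2[C@H:9]1[O:2]2.C[C:8]([OH:1])=[O:5]`

The two reactions shown share their class: either one, taken from left to right as drawn, is an epoxidation of an alkene by a peracid (the Prilezhaev reaction).

The trifluoromethyl member and the methyl member share their alkene partner: a six-membered ring with two ring carbonyl groups, one bromine and two carbon-carbon double bonds. C9-C6 is the double bond that carries no bromine. The second molecule on the left-hand side of each reaction is a peracid: C8 bears O1 as its carbonyl oxygen and is singly bonded to O5, and O5 is joined to O2, which bears H2. The right-hand side of each reaction holds an epoxide of the ring, in which O2 bridges C6 and C9, and a carboxylic acid built on C8. Three bonds stand on the right-hand side that the left-hand side lacks: C9-O2, C6-O2 and H2-O1. O2-H2 and O2-O5 are gone. C9-C6 drops to a single bond, C8-O1 drops to a single bond, and O5-C8 rises to a double bond. The one group that is changed stands on C8: trifluoromethyl in the trifluoromethyl member, methyl in the methyl member. On the left-hand side it sits directly on C8, an atom whose bonds to O1 and O5 change, and C8 and O5 stand between it and O2. On the right-hand side it sits on C8 of the acid, trifluoroacetic acid or acetic acid, next to O1 and O5 by way of C8, and C6, C9 and O2 belong to the other molecule.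

Two reaction energies within 1.0 kcal/mol of each other are too close to call; otherwise the more negative one is named as the lower; the structures of reactants and products were optimised once, in the gas phase, and both media use them; neither the kind of energy nor the level changes: each number is an electronic reaction energy at B3LYP-D3(BJ)/def2-SVP; for both members the reaction energy is taken between the separate, relaxed molecules of the two sides, right-hand side less left-hand side.

Taken in the gas phase, the reaction energy is -43.8 kcal/mol in the trifluoromethyl member's case and -40.3 kcal/mol in the methyl member's; the difference comes to 3.5 kcal/mol, and the lower value belongs to the trifluoromethyl member.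

The trifluoromethyl member has a reaction energy of -45.4 kcal/mol in a conductor-like polarizable continuum model of toluene, the methyl member one of -41.1 kcal/mol: the trifluoromethyl member is lower in reaction energy by 4.3 kcal/mol.

The difference, the methyl member's reaction energy less the trifluoromethyl member's, is what a formal exchange would cost or give: the methyl member's reaction forwards together with the trifluoromethyl member's backwards.

As the medium changes, the trifluoromethyl member's reaction energy shifts by -1.6 kcal/mol, the methyl member's by -0.8 kcal/mol; with its sign, the difference is +3.5 kcal/mol before and +4.3 kcal/mol after the change, 0.8 kcal/mol apart.

Within the class (570 counted pairs from 412 reactions), by size, reaction energies shift by 1.5 kcal/mol in the median and differences change by 0.2 kcal/mol; eight in ten differences change by no more than 0.5 kcal/mol; a lower member can be named in the gas phase in 314 pairs: in the conductor-like model of toluene the same member is lower in 302, the other in none, and the call is too close in 12; this pair was itself counted.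

For a pair of the class that was not counted, carry the difference in the gas phase over unchanged; eight times out of ten the difference in the conductor-like model of toluene lies within 0.5 kcal/mol of that; the lower member stays the lower in 302 of 314 pairs that can be ranked; the 0.2 kcal/mol of a difference compares with 1.5 kcal/mol for a reaction energy on its own: at least double; the counts compare one setting with the other and give no verdict on the continuum model.

This pair: a change of 0.8 kcal/mol in the difference, outside the 0.5 kcal/mol that covers eight pairs in ten; in the gas phase as in the conductor-like model of toluene, the lower reaction energy belongs to the trifluoromethyl member.

How often such an estimate holds was counted on some computed cases of the class; for further cases it may hold less often.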